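A blind forecaster could see the drawn structures, the bonds that change, the level and the medium; it saw no number of the calculation. The reaction as drawn is `C[C:9](C)([N:6]=[CH2:2])[NH2:4]>>C[C:9](C)=[N:6][CH2:2][NH2:4]`. On the left, C9 carries two methyl groups, the amino nitrogen N4 and the nitrogen N6, and N6 is double-bonded to the methylene carbon C2. On the right, N4 sits on C2 and N6 is double-bonded to C9. One bond forms and one breaks: N4-C2 forms and C9-N4 breaks. Meanwhile C2-N6 drops to a single bond and C9-N6 rises to a double bond. The reacting atoms C9, N6, C2 and N4 form a ring of four atoms at the transition state.

The forecaster judged such a four-centre shift of a saturated group to be geometrically demanding and electronically disfavoured. It reasoned that the lone pair on N4 would allow attack at C2 during the stretching of C9-N4. That attack should give the transition state some zwitterionic character, with positive character at C9 and partial negative charge on N4. The forecaster thought that the two methyl groups on C9 would stabilise the positive character and would lower the barrier somewhat. The forecaster concluded that the step would still stay out of the easy regime. The forecaster pictured both partial bonds as stretched and roughly comparable. C9-N4 should be slightly shorter than N4-C2. The forecaster assumed that the more substituted imine on the right would be the more stable one, and that the reaction would be somewhat exothermic. The transition state should then sit slightly toward the reactant side, and the forecaster concluded that its position would still be central.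

For the energies, barriers are counted from the minimum at the reactant end of the path; unless something else is named they are given in electronic energy, in the gas phase, at ωB97M-V/def2-TZVP//B3LYP-D3(BJ)/def2-SVP. The optimised saddle point of the shift has a single imaginary frequency of 373i cm-1. The climb to it comes out in the calculation as a barrier of 59.0 kcal/mol in electronic energy above the minimum at the reactant end of the path at ωB97M-V/def2-TZVP//B3LYP-D3(BJ)/def2-SVP in the gas phase. The blind forecast of 42.0 kcal/mol for the barrier in electronic energy above the minimum at the reactant end of the path at ωB97M-V/def2-TZVP//B3LYP-D3(BJ)/def2-SVP in the gas phase was 17.0 kcal/mol too low. The energy balance of the whole step is a -0.4 kcal/mol reaction energy in electronic energy between the minima at the two ends of the path at ωB97M-V/def2-TZVP//B3LYP-D3(BJ)/def2-SVP in the gas phase.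

The geometry of the ring comes next, beginning with the new bond, which the computed path describes by N4-C2 at 1.46 Å at the product end of the path and N4-C2 at 1.67 Å at the transition state. The forecast of 2.10 Å for N4-C2 was 0.43 Å too long. The breaking bond has C9-N4 at 1.46 Å at the reactant end of the path and C9-N4 at 1.61 Å at the transition state. The forecast of 2.00 Å for C9-N4 was 0.39 Å too long. Set side by side, N4-C2 at the transition state, 1.67 Å, is longer than C9-N4, 1.61 Å.

The electronic description needs its terms: the bond orders are of Wiberg's kind, in the IAO basis and the charges are IAO charges, at B3LYP-D3(BJ)/def2-SVP. The migrating nitrogen shows N4 with a charge of -0.56 e at the reactant end of the path and N4 with a charge of -0.35 e at the transition state. N4 stays negative but becomes less so, and the guess that the attack would build up negative charge on it does not hold. The methylene carbon shows C2 with a charge of -0.12 e at the reactant end of the path and C2 with a charge of 0.04 e at the transition state. The carbon that gives up the amino group shows C9 with a charge of 0.24 e at the reactant end of the path and C9 with a charge of 0.29 e at the transition state.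

The two bonds of the shift carry a bond order of 0.73 for N4-C2 and a bond order of 0.81 for C9-N4. The remaining two bonds of the ring carry a bond order of 1.26 for C2-N6 and a bond order of 1.08 for C9-N6. The motion across the saddle point is divided unevenly: N4-C2 makes up 94% of the stretching of the two forming and breaking bonds in the imaginary mode, and C9-N4 makes up 6% of the stretching of the two forming and breaking bonds in the imaginary mode. As for the course of the shift, along the path the bonds change in one stage, and along the path C9-N4 lags behind N4-C2. In terms of bond order, N4-C2 stands at 72% of its change in bond order at the transition state, and C9-N4 stands at 20% of its change in bond order. The two forming and breaking bonds have made 46% of their change in bond order on average. The blind forecast that the transition state would be central holds: this is a central transition state.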